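`c1cncc([C@H:9]2O[CH2:8][CH:6]=[CH:5]2)c1`

H9-H8 has to form, and C9-H9 and C8-H8 have to break, in `c1cncc([C@H:9]2O[CH2:8][CH:6]=[CH:5]2)c1>>c1cncc(-[c:9]2o[cH:8][cH:6][cH:5]2)c1.[H][H]`.

The step drawn here, read from left to right, is a loss of dihydrogen from a five-membered ring (a 1,4-elimination across the ring).

What is the reactant? It is a dihydrofuran carrying a pyridine ring. Its five-membered ring runs from C9 through the ring oxygen to C8, on to C6 and C5, and back to C9. C5-C6 is the one double bond of this ring as drawn.

What sits at the two carbons that give up hydrogen? C9 is a stereocentre, and its four partners are H9, the ring oxygen, C5 and the pyridine ring. That ring is attached through its carbon meta to the ring nitrogen. C8 is a methylene carbon, bonded to H8, a second hydrogen, the ring oxygen and C6. The ring oxygen therefore stands between the two reacting carbons, with one bond to each.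

What of C5 and C6? Each bears one hydrogen in the reactant, and each still bears that hydrogen in the product.

What is new in the product? C9-C5 rises to a double bond and C6-C8 rises to a double bond, while C5-C6 drops to a single bond, and the ring is now a furan. C9 bears the pyridine ring as its one substituent, and C8 bears a single hydrogen.

What else leaves the reactant? The second product consists of H9 and H8 alone, joined by the new bond.

Geometries from B3LYP-D3(BJ)/def2-SVP; on them electronic energies in the gas phase, barriers from the reactant at its lowest located minimum.

Between B3LYP/def2-SVP and B3LYP-D3(BJ)/def2-SVP this step's barrier moves by -0.9 kcal/mol: from 49.3 kcal/mol to 48.4 kcal/mol.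

Over 149 steps of the class, computed alike, that change has a median of -1.5 kcal/mol; its middle eight tenths run from -2.1 kcal/mol to -0.9 kcal/mol: this step lies at the upper edge of that span.

What to allow for on a next step of this class computed alike: 0.6 kcal/mol around the barrier at B3LYP/def2-SVP with the class's median added, as in eight of ten or more of these steps.

On this step itself 49.3 kcal/mol with the median added gives 47.8 kcal/mol, 0.6 kcal/mol from the 48.4 kcal/mol at B3LYP-D3(BJ)/def2-SVP: within that allowance.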